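`C[C:4]1=[CH:1][CH2:7][S:9](=O)(=O)[CH2:5][CH:2]=[C:3]1c1ccc(F)cc1`

In the seven-membered ring of the reactant, S9 stands between two methylene carbons, C7 and C5, and bears two oxygens. C7 is bonded to C1, a carbon with one hydrogen that is doubly bonded to C4, and C4 bears a methyl group. C5 is bonded to C2, also a carbon with one hydrogen, and C2 is doubly bonded to C3, which bears a phenyl ring with a fluorine para to C3. A single bond joins C4 and C3, and the ring is complete.

The step as drawn is `C[C:4]1=[CH:1][CH2:7][S:9](=O)(=O)[CH2:5][CH:2]=[C:3]1c1ccc(F)cc1>>C/[C:4]([CH:1]=[CH2:7])=[C:3](\c1ccc(F)cc1)[CH:2]=[CH2:5].O=[S:9]=O`.

The step drawn here, read from left to right, is a cheletropic loss of sulfur dioxide from a 2,7-dihydrothiepine 1,1-dioxide to a hexa-1,3,5-triene whose middle double bond is cis along the chain. In the triene that forms, the chain runs cis through the middle double bond, so the two other groups on that bond, one of them a methyl group, stand cis to each other; whether the bond is labelled E or Z depends only on the priority ranks of its groups.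

Two bonds break in the drawing, C7-S9 and C5-S9, and the ring opens at S9 on both sides. S9 now bears the two oxygens alone, as a free molecule of sulfur dioxide. C1-C4 drops to a single bond, and C3-C2 drops to a single bond. C7-C1 rises to a double bond, and C2-C5 rises to a double bond, which makes C7 and C5 the two terminal methylene carbons of an open chain. C4-C3 rises to a double bond, the middle one of the three. On it, C4 now bears the methyl group and the vinyl carbon C1, and C3 bears the fluorophenyl group and the vinyl carbon C2.

B3LYP-D3(BJ)/def2-SVP, gas phase, for energies, geometries and harmonic frequencies alike; in this class one molecule passes through the saddle point, and both barriers count from the reactant at its lowest located minimum. Vibrations keep half a quantum each even at absolute zero: the zero-point energy; its change on the way to the saddle point goes into the barrier. -2.9 kcal/mol: that is the correction of this step, whose barrier is 22.9 kcal/mol in electronic energy and 20.0 kcal/mol with zero-point energy. 109 of this class's steps give a median correction of -2.7 kcal/mol; their middle four fifths span -3.0 kcal/mol to -2.5 kcal/mol; the step told here lies inside that range. On a further step of the class take 2.7 kcal/mol off the electronic barrier and keep a margin of 0.3 kcal/mol: that held in at least four of five counted steps. 22.9 kcal/mol less 2.7 kcal/mol leaves 20.2 kcal/mol; computed: 20.0 kcal/mol; the gap, 0.2 kcal/mol, lies inside the margin. With the geometries unchanged, a better level, ωB97M-V/def2-TZVP, gives this step an electronic barrier of 40.0 kcal/mol.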